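We begin at the reactant end of the path, where every bond stands as drawn, and we write the step across the top of the board: `COC(=O)[C:5](C#N)=[N+:7]=[N-:2].C/[N:1]=[CH:3]/CC(F)(F)F>>COC(=O)[C@:5]1(C#N)[N:7]=[N:2][N:1](C)[C@H:3]1CC(F)(F)F`. As drawn, from left to right, this step is a 1,3-dipolar cycloaddition of a diazo compound to an imine.

Let us read the left-hand side slowly. In the diazo compound, C5 carries the ester group and the cyano group, and it is bonded to N7, which in turn is bonded to the terminal N2. Formally, N7 bears the positive charge and N2 the negative one. In the imine, C3 carries one hydrogen and a trifluoroethyl group, and it is doubly bonded to N1, which carries a methyl group.

Now the right-hand side. C5 and C3 are bonded, N2 and N1 are bonded, and a ring of five atoms stands on the board: C5, N7, N2, N1 and C3. So two bonds form, C5-C3 and N2-N1. C5-N7 drops to a single bond, and C3-N1 drops to a single bond. In the ring as drawn, N7 and N2 are joined by a double bond, and both C5 and C3 are stereocentres.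

Two matters stay open for us: the place of the transition state on the path, and the way the two forming bonds relate to each other.

We fix our terms here. Unless the sentence names something else, read every energy as electronic energy at B3LYP-D3(BJ)/def2-SVP in the gas phase and every barrier as measured from the complex of the two partners. Bond orders are Wiberg bond orders in the IAO basis.

Let us keep our eyes on two pairs of atoms, C5 with C3 and N2 with N1. In the calculation, 25% of the way along the stretch of the path in which the bonds change, the electronic energy at B3LYP-D3(BJ)/def2-SVP in the gas phase lies 27.6 kcal/mol above the complex of the two partners; C5-C3 measures 2.32 Å (bond order 0.20), N2-N1 measures 2.12 Å (0.23).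

Where, then, does the transition state lie? 42% of the stretch of the path in which the bonds change lies before the transition state. For this saddle point the calculation gives a barrier of 31.5 kcal/mol above the complex of the two partners, in electronic energy at B3LYP-D3(BJ)/def2-SVP in the gas phase. Beside it stands a barrier of 33.2 kcal/mol above the complex of the two partners, in electronic energy at ωB97M-V/def2-TZVP//B3LYP-D3(BJ)/def2-SVP in the gas phase. At the transition state the reacting atoms form a ring of five atoms, and the shape is s-cis: the non-reacting carbonyl group on C5 has its oxygen on the same side of its bond to C5 as the double bond C5-N7.

And do C5-C3 and N2-N1 change together or one after the other? Along the path C5-C3 and N2-N1 change together. The path runs in one stage.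

We now move our fingers along the board and look again at C5, C3, N2 and N1. Next, 98% of the way along the stretch of the path in which the bonds change, the electronic energy at B3LYP-D3(BJ)/def2-SVP in the gas phase lies 2.6 kcal/mol above the complex of the two partners; C5-C3 measures 1.58 Å (bond order 0.94), N2-N1 measures 1.38 Å (1.12).

At 98% of that stretch the path is not yet at its end: the energy there lies 9.2 kcal/mol above the minimum at the product end of the path. The calculation gives a reaction energy of -6.6 kcal/mol between the minima at the two ends of the path, in electronic energy at B3LYP-D3(BJ)/def2-SVP in the gas phase.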